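Before any number is quoted, what has to happen? The diene `N#C[C:6]([CH:1]=[CH2:9])=[CH2:3]` meets the alkene `COC(=O)[CH:7]=[CH2:4]`. C9-C7 forms and C3-C4 forms, closing a ring of six reacting atoms. C1-C6 rises to a double bond. C9-C1 drops to a single bond, C6-C3 drops to a single bond, and C7-C4 drops to a single bond. The product is `COC(=O)[C@H:7]1[CH2:9][CH:1]=[C:6](C#N)[CH2:3][CH2:4]1`, and the transition state is endo.

How high is the saddle point? That question is incomplete until a convention is fixed. Here energies are given in electronic energy at M06-2X/def2-TZVP//B3LYP-D3(BJ)/def2-SVP in the gas phase, unless something else is named, and a barrier is counted from the separated molecules. With that settled, the calculation gives a barrier of 15.4 kcal/mol.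

What is missing from a bare electronic energy? Even at absolute zero each vibration keeps a residual energy, the zero-point energy. At this level going from electronic energy to electronic energy with zero-point energy raises the barrier by 1.8 kcal/mol.

What comes with temperature? Enthalpy adds the thermal energy of translation, rotation and vibration. The calculation then gives a barrier of 16.4 kcal/mol in enthalpy above the separated molecules at M06-2X/def2-TZVP//B3LYP-D3(BJ)/def2-SVP in the gas phase.

What does the free energy bring in? It takes the entropy into the count, weighted by the temperature. At this level going from electronic energy to free energy (harmonic, 1 atm) raises the barrier by 15.1 kcal/mol.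

How are the softest vibrations to be handled? After Grimme, the entropy of each vibration is a blend of an oscillator's and a free rotor's, and the softer the vibration, the more of the rotor goes into it. With this treatment the calculation gives a barrier of 31.1 kcal/mol in free energy (low modes after Grimme, 1 atm) above the separated molecules at M06-2X/def2-TZVP//B3LYP-D3(BJ)/def2-SVP in the gas phase.

At which concentration is all this counted? The standard state can be a pressure or a concentration. On the concentration scale the calculation gives a barrier of 29.2 kcal/mol in free energy (low modes after Grimme, 1 M) above the separated molecules at M06-2X/def2-TZVP//B3LYP-D3(BJ)/def2-SVP in the gas phase.

What does another level of theory make of the same geometry? According to these calculations, on this one geometry the barrier in electronic energy above the separated molecules comes to 8.7 kcal/mol at B3LYP-D3(BJ)/def2-SVP, 12.2 kcal/mol at M06-2X/def2-SVP, 7.1 kcal/mol at PBE0-D3(BJ)/def2-SVP, 13.3 kcal/mol at ωB97X-D/def2-SVP and 15.4 kcal/mol at M06-2X/def2-TZVP.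

Finally, from where is the climb counted? The two partners can form a complex before they react, and that minimum is a starting point of its own. At the convention's level the calculation gives a barrier of 17.0 kcal/mol in electronic energy above the complex of the two partners at M06-2X/def2-TZVP//B3LYP-D3(BJ)/def2-SVP in the gas phase. How far apart do the two zeros lie at the geometry's own level? There, counted from the complex of the two partners the barrier in electronic energy at B3LYP-D3(BJ)/def2-SVP is 3.8 kcal/mol higher than counted from the separated molecules. Keep basis-set superposition in mind: with a double-zeta basis, partners that sit close use each other's basis functions, so the complex and the saddle point both come out a few kcal/mol too low relative to the separated molecules.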